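The forecaster could see the structures, the bonds that change, the level and the medium. It could see no number of the calculation. I start where it started, with the drawing. The step is `[H]/N=N\N=[C:9]=[O:5].[H][H]>>[H]/N=N\N=[CH:9]\[OH:5]`. Partner A is `[H][H]`, which bears Ha and Hb, and partner B is `[H]/N=N\N=[C:9]=[O:5]`, which bears O5 and C9.

I read the drawing slowly. Partner A is a bare molecule of two atoms. Partner B is an open chain, and C9 sits between a nitrogen and O5, with a double bond to each. C9-Hb forms. O5-Ha forms. Ha-Hb breaks. C9-O5 drops to a single bond. The rest of the chain stays as drawn. So two bonds form and one breaks. The reacting atoms make a ring of four atoms. I commit to that reading and go on.

Now the forecaster's line of thought. The forecaster reasoned that the hydrogen molecule has no low-lying acceptor orbital and that its bond is strong. The forecaster pictured that molecule split unevenly inside the ring. It expected the hydride-like end to go to C9 and the protic end to go to O5. The forecaster thought the electrophilic carbon C9 would help that transfer. The forecaster argued that the nitrogen chain would feed electrons toward O5 and ease the transfer there. The forecaster also argued that the cumulated chain must bend at C9 and lose its linearity. The forecaster inferred a figure for the barrier from these points.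

The lengths came next in its mind. The forecaster reasoned that Ha-Hb must stretch considerably before either new bond is well formed. The forecaster judged that the hydride-like transfer would leave C9-Hb poorly developed at the saddle point. The forecaster pictured the breaking bond stretched and the forming bonds partway in, and it concluded that the saddle point would be central.

I leave the forecast there and open the calculation, beginning with the energy. Energies are given in electronic energy at B3LYP-D3(BJ)/def2-SVP in the gas phase, unless something else is named, and a barrier is counted from the complex of the two partners. The path runs in one stage. How high is the step? The calculation gives a barrier in electronic energy above the complex of the two partners at B3LYP-D3(BJ)/def2-SVP in the gas phase that comes to 65.0 kcal/mol. The blind forecast of 55.0 kcal/mol for the barrier in electronic energy above the complex of the two partners at B3LYP-D3(BJ)/def2-SVP in the gas phase was 10.0 kcal/mol too low.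

I stay with energies for a moment. For the step as a whole I note a reaction energy in electronic energy between the minima at the two ends of the path at B3LYP-D3(BJ)/def2-SVP in the gas phase that comes to -15.1 kcal/mol. Now the price of reshaping the partners. The electronic distortion energy of partner A at B3LYP-D3(BJ)/def2-SVP in the gas phase, 17.9 kcal/mol, is smaller than that of partner B, 22.8 kcal/mol.

What do the frontier orbitals offer? Partner A brings the HOMO of partner A at -11.6 eV and the LUMO of partner A at 1.9 eV. Partner B brings the HOMO of partner B at -7.7 eV and the LUMO of partner B at -2.0 eV. I pair them crosswise. The gap from the HOMO of partner A to the LUMO of partner B, 9.5 eV, and the gap from the HOMO of partner B to the LUMO of partner A, 9.6 eV, are about the same.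

Now the geometry, one bond at a time. I begin at carbon. The optimised structure has C9-Hb measuring 1.38 Å at the transition state. The forecast of 1.55 Å for C9-Hb was 0.17 Å too long. Beside that stands C9-Hb measuring 1.10 Å at the product end of the path.

I move to oxygen. That side shows O5-Ha measuring 1.37 Å at the transition state and O5-Ha measuring 0.97 Å at the product end of the path.

The bond that breaks is the last length I need. The hydrogen molecule starts with Ha-Hb measuring 0.76 Å at the reactant end of the path. That bond then reaches Ha-Hb measuring 1.03 Å at the transition state. The forecast of 1.02 Å for Ha-Hb was 0.01 Å too short, which counts as a hit.

One question remains: where on the path does the saddle point lie? Lengths alone will not carry me there, and I turn to bond orders. Here by bond order is meant the Wiberg bond order in the IAO basis, by charge the IAO charge. For the two new bonds I read a C9-Hb bond order of 0.41 at the transition state and an O5-Ha bond order of 0.21. The bond that breaks shows an Ha-Hb bond order of 0.28. The link between carbon and oxygen carries a C9-O5 bond order of 1.43.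

I convert these into progress, bond by bond. C9-Hb has covered 46% of the way to its product bond order. O5-Ha has covered 25% of the way to its product bond order. Ha-Hb has covered 72% of the way to its product bond order. On average the three forming and breaking bonds stand at 48% of their change in bond order. I also write down a synchronicity of 0.74 at the transition state. The blind forecast that the transition state would be central holds: the saddle point is central.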